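Let us start with what stands on the board. The reactant `C[CH:6](C)CC(=O)[CH:9]([NH2:1])[OH:3]` carries, on C9, three things side by side: the hydroxyl group O3-H3, the amino group N1, and a ketone carbonyl as its neighbour. Beyond that carbonyl comes a methylene group, and then C6, a tertiary carbon with two methyl groups and the hydrogen H6.

The products are `C[CH:6](C)CC(=O)[CH:9]=[O:3]` and ammonia, `[NH3:1]`. Reading the labels across, C9-N1 breaks and the nitrogen leaves with H6, so N1-H6 forms while C6-H6 breaks. C6 is then given a hydrogen back: O3-H3 breaks and C6-H3 forms. C9-O3 rises to a double bond, and C9 ends as an aldehyde carbon next to the ketone. That makes two bonds that form and three that break, in the same step. At the saddle point the reacting atoms form a ring of six atoms.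

The geometries we have, the saddle point and the minima on both sides of it, were optimised at B3LYP-D3(BJ)/def2-SVP; each other level is a single point on these geometries. What do we want to learn? How high is the barrier of this exchange at the geometry's own level? What does each other level give for it? And what is the energy between the two ends of the path?

A word on conventions: energies are given in electronic energy at B3LYP-D3(BJ)/def2-SVP in the gas phase, unless something else is named, and a barrier is counted from the minimum at the reactant end of the path.

For the climb, on the geometries optimised at B3LYP-D3(BJ)/def2-SVP, the saddle point's and those of the minima on both sides, the barrier in electronic energy above the minimum at the reactant end of the path in the gas phase comes to 68.0 kcal/mol at B3LYP-D3(BJ)/def2-SVP, 70.9 kcal/mol at B3LYP/def2-SVP, 71.8 kcal/mol at M06-2X/def2-TZVP and 70.8 kcal/mol at ωB97M-V/def2-TZVP.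

Now the two ends. At the geometry's own level the calculation finds an 8.5 kcal/mol reaction energy in electronic energy between the minima at the two ends of the path at B3LYP-D3(BJ)/def2-SVP in the gas phase. Next comes an 8.8 kcal/mol reaction energy in electronic energy between the minima at the two ends of the path at B3LYP/def2-SVP//B3LYP-D3(BJ)/def2-SVP in the gas phase. Then we have a 10.7 kcal/mol reaction energy in electronic energy between the minima at the two ends of the path at M06-2X/def2-TZVP//B3LYP-D3(BJ)/def2-SVP in the gas phase. The fourth value is a 9.6 kcal/mol reaction energy in electronic energy between the minima at the two ends of the path at ωB97M-V/def2-TZVP//B3LYP-D3(BJ)/def2-SVP in the gas phase.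

We turn to the shifts of the barrier, in the same order of levels. Set against B3LYP-D3(BJ)/def2-SVP, B3LYP/def2-SVP//B3LYP-D3(BJ)/def2-SVP raises the barrier, counted from the minimum at the reactant end of the path, by 2.9 kcal/mol, both in electronic energy in the gas phase. Set against B3LYP-D3(BJ)/def2-SVP, M06-2X/def2-TZVP//B3LYP-D3(BJ)/def2-SVP raises the barrier, counted from the minimum at the reactant end of the path, by 3.7 kcal/mol, both in electronic energy in the gas phase. Set against B3LYP-D3(BJ)/def2-SVP, ωB97M-V/def2-TZVP//B3LYP-D3(BJ)/def2-SVP raises the barrier, counted from the minimum at the reactant end of the path, by 2.8 kcal/mol, both in electronic energy in the gas phase.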